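How high is the barrier of this palladium step, and how far downhill does it run? The answer starts at the drawing.

`[Pd+:1]<-1([c:4]2cn3c(CSCCO)cnc3c(Br)c2C)(<-[CH2:6]=[CH:5]1C#N)(<-[P:2](C)(C)C)<-[P:3](C)(C)C>>[Pd+:1]<-12(<-[P:2](C)(C)C)(<-[c:4]3(c(c(Br)c4ncc(CSCCO)n4[cH]31)C)[CH2:6][C@@H:5]2C#N)<-[P:3](C)(C)C`

What happens here is the shift of an aryl carbon from cationic palladium to a bound alkene. Arrows in the drawing mark atoms through which ligands lend electrons to the metal, and neighbouring carbons with arrows are held side-on as one unit. Behind energies and geometries stands a neural network potential named OrbMol v2. Read in this way, the start places an aryl carbon, C4, and an alkene, C5 and C6, on the metal centre Pd1. In the starting complex Pd1 holds two trimethylphosphine ligands. C4 belongs to a ring of carbon atoms and a nitrogen atom, and this ring is fused to another ring that holds a further nitrogen atom. The ring carbons bonded to C4 carry a methyl group and a hydrogen atom, and a bromine atom sits on the carbon beyond the methyl group. The fused ring carries a side chain in which a methylene group leads to a sulfur atom and then to a hydroxyethyl end. On the alkene, C5 carries a cyano group, and C6 is the methylene end. The end drawing fixes the configuration at C5, which keeps its cyano group and its hold on the metal. As drawn, C4-C6 forms, Pd1-C6 breaks, Pd1-C4 loosens, Pd1-C5 becomes a σ bond and C5-C6 drops from a double to a single bond. The complex bears a single positive charge overall, with no counterion.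

The drawing leaves the arrangement around the metal open. Which atoms lie opposite each other? On Pd1, C4 lies opposite P3 at the start and C5 opposite P2 at the end, and no rearranged form was examined. Does the alkene have to turn before the aryl carbon moves? The alkene starts near the plane of the other ligands, so no turn from an upright form is in the barrier. Where does the moving ring finish? The ring that moved stays on Pd1 at the end, side-on through C4 and its neighbour.

The forming bond leads the account of the shape. C4-C6 passes from 2.69 Å through 2.11 Å in the transition structure to 1.52 Å. The contacts of the metal with the reacting carbons come next. Pd1-C4 is 2.06 Å in the reactant form and 2.13 Å at the saddle point. Pd1-C6 goes from 2.42 Å through 2.39 Å at the saddle point to 2.70 Å. At the saddle point Pd1-C5 is 2.17 Å, in the product form 2.08 Å. Inside the alkene unit, C5-C6 is 1.35 Å in the reactant form, 1.41 Å in the transition structure and 1.54 Å in the product form. The phosphorus contacts complete the picture. Pd1-P3 is 2.41 Å in the reactant form, 2.34 Å in the transition state and 2.27 Å in the product form. Pd1-P2 moves from 2.29 Å in the reactant form to 2.34 Å at the transition state and to 2.41 Å in the product form. The angle C4-Pd1-C5 is 104° in the reactant form and 91° at the transition state.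

OrbMol v2 approximates ωB97M-V/def2-TZVPD; a small network taught at that level on similar steps corrected the electronic energies. The energies now answer the opening question. Energies are gas-phase electronic energy, measured from the first minimum. The path crosses a saddle point 6.4 kcal/mol above the start. The barrier belongs to one starting conformer. The end lies 28.0 kcal/mol below the start. The product form then faces a barrier that comes to 34.4 kcal/mol for the way back. Only this step of the cycle was computed.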